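Here are the two sides as drawn: `C/[N:1]=[C:6](CC#N)/[CH:7]=[CH:3]\[O:5][SiH:9](C)C>>C[N:1](/[C:6](CC#N)=[CH:7]\[CH:3]=[O:5])[SiH:9](C)C`. The step drawn here, read from left to right, is a 1,5-shift of a silyl group from oxygen to nitrogen. The left-hand molecule is an imine and a silyl enol ether in one open chain. Si9 carries one hydrogen and two methyl groups, and on this side it is bonded to O5. At the other end of the chain stands N1, the imine nitrogen, with a methyl group on it. C6, the imine carbon, carries a cyanomethyl group. Between C6 and O5 lie C7 and C3, each with one hydrogen. Counted from the old partner of silicon to the new one, O5, C3, C7, C6 and N1 make a chain of five atoms. The right-hand molecule is an isomer of the left-hand one: an enamine with silicon on its nitrogen and an aldehyde group at C3. On this side N1-Si9 is the new bond, and O5-Si9 is gone. C3-O5 rises to a double bond, and C6-C7 rises to a double bond. N1-C6 drops to a single bond, and C7-C3 drops to a single bond. Neither molecule carries a formal charge. In this class one molecule becomes another; a single level serves throughout, B3LYP-D3(BJ)/def2-SVP in the gas phase, for geometries and harmonic frequencies too; the two reaction energies told here are taken between the reactant and the product, each at its lowest located minimum, as the product side's energy less the reactant side's; each species counts as an ideal gas at 1 atm, 298.15 K. The correction of this step is +2.4 kcal/mol: its reaction energy is 2.0 kcal/mol in electronic energy and 4.4 kcal/mol in free energy. By itself the entropy term is +1.7 kcal/mol: no molecule is gained or lost, so little free motion is traded for vibration or back; zero-point energy and thermal enthalpy make up the other +0.7 kcal/mol of the correction. For the 14,077 computed steps of whatever class in which one molecule becomes another, the largest with 26 non-hydrogen atoms, 0.0 kcal/mol is the median correction, and from -1.7 kcal/mol to +2.8 kcal/mol lie four in five; for any such step of a class not counted here the electronic reaction energy stands as the estimate; margin 2.8 kcal/mol. Within the class, over 66 counted steps, the correction has its median at +1.4 kcal/mol; +0.3 kcal/mol to +2.5 kcal/mol holds four of five; the step told here stands inside that range. The finer rule puts the reaction energy in free energy of a further step of the class at its electronic reaction energy plus 1.4 kcal/mol, margin 1.1 kcal/mol (how far that range reaches from its median); a margin here is on the correction alone, not on the reaction energy's own accuracy. This step by the coarser rule: 2.0 kcal/mol unchanged, against 4.4 kcal/mol from the calculation, a gap of 2.4 kcal/mol, inside that rule's margin of 2.8 kcal/mol. By the class's rule the estimate is 2.0 kcal/mol plus 1.4 kcal/mol, or 3.4 kcal/mol: a gap of 1.0 kcal/mol to the computed 4.4 kcal/mol, inside that rule's margin of 1.1 kcal/mol; here the class's rule comes nearer.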